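Start with what the forecaster had in hand: two drawn molecules, the list of bonds that change, and the question. It had no energy, no length and no charge from any calculation. You can read the same drawing yourself. Partner A is `[NH:1]=[C:6](N)N`, which bears N1 and C6, and partner B is `[H]/N=[N:8]\[NH:2]C`, which bears N2 and N8. In the product, `[H]/N=[N:8]\[NH:1][C:6](N)(N)[NH:2]C`, the methylamino nitrogen has moved to the carbon and the imine nitrogen sits where it used to be. So N2-C6 forms, N8-N1 forms, and N2-N8 breaks. The reacting atoms N1, C6, N2 and N8 make a ring of four atoms at the transition state. No proton changes place in the drawing.

What did the forecaster make of that? The forecaster pictured a single four-center exchange through one puckered arrangement. It reasoned that the two amino groups on C6 would make N1 a strong nucleophile toward N8. It thought that N2 could attack C6 once that carbon began to pyramidalize. Against this, the forecaster argued that a four-center exchange should suffer from poor orbital alignment, and that a sigma bond and a pi bond would have to give way at once. The forecaster judged that the polar character of the new bonds would soften the cost, and it guessed its barrier accordingly. On the balance of bonds, the forecaster reasoned that trading a pi bond and a single bond for two single bonds should be roughly thermoneutral. The saddle point was therefore expected in the middle of the path. The forecaster concluded that the breaking N2-N8 bond and the forming N8-N1 bond should be stretched to the same intermediate length.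

Now to the optimised saddle point, geometry before energy. Take the new nitrogen-nitrogen contact. The calculation finds N8-N1 measuring 1.66 Å at the transition state, and the forecast of 1.95 Å for N8-N1 was 0.29 Å too long. And the bond that has to go? It starts with N2-N8 measuring 1.34 Å at the reactant end of the path, and the saddle point has N2-N8 measuring 2.15 Å at the transition state. On this length, the forecast of 1.95 Å for N2-N8 was 0.20 Å too short. The third bond of the ring shows N2-C6 measuring 2.44 Å.

How far has each bond come? You need a yardstick here: by bond order is meant the Wiberg bond order in the IAO basis, by charge the IAO charge, at B3LYP-D3(BJ)/def2-SVP. Counted that way, N2-N8 stands at 69% of its change in bond order at the transition state, and N8-N1 stands at 59% of its change in bond order. For the carbon-nitrogen bond, N2-C6 stands at 8% of its change in bond order. Along the path N2-C6 lags behind N8-N1. Across the set, the three forming and breaking bonds have made 45% of their change in bond order on average at the transition state. Where on the path does that place the saddle point? The blind forecast that the transition state would be central holds: the transition state is central.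

What happens to the charge? At the start you have N2 with a charge of -0.22 e at the reactant end of the path, and later N2 with a charge of -0.62 e at the transition state. Between the molecules, partner A has given up 0.57 e of charge at the transition state.

Now the energies, and a convention for them: barriers are counted from the complex of the two partners; unless something else is named they are given in electronic energy, in the gas phase, at ωB97M-V/def2-TZVP//B3LYP-D3(BJ)/def2-SVP. Where does the cost sit? Splitting the climb from the separated molecules, the 8.2 kcal/mol of electronic energy to distort partner A, the 69.8 kcal/mol of electronic energy to distort partner B and the electronic interaction energy of -21.3 kcal/mol between them add up to the barrier of 56.7 kcal/mol in electronic energy above the separated molecules at B3LYP-D3(BJ)/def2-SVP in the gas phase. The two ends of the path are joined by a 4.5 kcal/mol reaction energy in electronic energy between the minima at the two ends of the path at ωB97M-V/def2-TZVP//B3LYP-D3(BJ)/def2-SVP in the gas phase. How high is the climb from the complex? The computed path passes over a barrier of 76.4 kcal/mol in electronic energy above the complex of the two partners at ωB97M-V/def2-TZVP//B3LYP-D3(BJ)/def2-SVP in the gas phase. As to that height, the blind forecast of 39.0 kcal/mol for the barrier in electronic energy above the complex of the two partners at ωB97M-V/def2-TZVP//B3LYP-D3(BJ)/def2-SVP in the gas phase was 37.4 kcal/mol too low.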